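Put yourself where the forecaster stood. It could see the two structures, the bonds that change, the level, the medium and what was being asked. It could see no number from the calculation: no energy, no length, no charge. So let us start where it started, with the drawing, which you can read just as well: `[CH:7]#[N+:6][CH2-:5].Clc1cccc(C[C:4]#[CH:2])c1>>Clc1cccc(C[C:4]2=[CH:2][CH2:5][N:6]=[CH:7]2)c1`.

The step drawn here, read from left to right, is a 1,3-dipolar cycloaddition of a nitrile ylide to an alkyne.

Partner A is `[CH:7]#[N+:6][CH2-:5]`, which bears C5, N6 and C7, and partner B is `[CH:2]#[C:4]Cc1cccc(Cl)c1`, which bears C2 and C4.

Take a moment with the labels. In partner A, N6 carries a formal plus and C5, the methylene end, carries a formal minus. C7 is tied to N6 by a triple bond and bears one hydrogen. In partner B, C2 is the terminal carbon of the triple bond, and C4 is the inner one. C4 also holds the methylene that links it to the chlorinated benzene ring. Two bonds form, C7-C4 and C5-C2, and the product carries a five-membered ring. C4-C2 is triple in partner B and double in the product, and N6-C7 is triple in partner A and double in the product.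

What can you reason from that alone? The forecaster judged the ylide to be highly reactive and the ring closure to be strongly exothermic. From this it expected an early transition state with both new bonds still long. The forecaster reasoned, probably mistakenly, that C5 would be the nucleophilic end of partner A and C7 the electrophilic end; in a simple nitrile ylide the nucleophilic end is usually the nitrile carbon, here C7. It reasoned that the empty frontier orbital of partner B would have its larger lobe on C2. On that reasoning, C5 should pair with C2, and that contact should run ahead of the one between C7 and C4. The forecaster concluded that C5-C2 would be the shorter contact at the transition state and C7-C4 the longer one. The electronic barrier should be small. The free-energy barrier should carry on top of it the cost of bringing two molecules together. The forecaster guessed one figure for that barrier and one for each of the two lengths.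

Now open the calculation. Is there a saddle point linking the two sides? The structure that connects them has a single imaginary frequency of 419i cm-1.

How long are the two contacts there? Start with the pair of atoms at the inner end of the alkyne: the optimised structure has C7-C4 at 2.44 Å at the transition state. The forecast of 2.80 Å for C7-C4 came out 0.36 Å too long.

Now go to the terminal carbon, where the computed structure has C5-C2 at 2.45 Å. The forecast of 2.25 Å for C5-C2 came out 0.20 Å too short.

And at the far end of the path, once the ring has closed? There you find C7-C4 at 1.48 Å at the product end of the path and C5-C2 at 1.50 Å.

Lengths alone give you no measure of progress, so you need bond orders. The bond orders are of Wiberg's kind, in the IAO basis and the charges are IAO charges, at B3LYP-D3(BJ)/def2-SVP. How far have the new bonds come? Here C7-C4 has covered 19% of the way to its product bond order at the transition state, and C5-C2 has covered 21% of the way to its product bond order. On average the two forming bonds stand at 20% of their change in bond order. The blind forecast that the transition state would be early holds: the saddle point is early.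

What about the two bonds compared with each other? At the transition state, C5-C2 and C7-C4 are about equally far along. Follow the whole path and you see that along the path C5-C2 and C7-C4 change together. The motion across the saddle point involves both contacts: of the stretching of the two forming bonds in the imaginary mode, C7-C4 makes up 48%, and of the stretching of the two forming bonds in the imaginary mode, C5-C2 makes up 52%.

Which way does charge move between the partners? Partner A has given up 0.09 e of charge at the transition state, and partner B has taken up 0.09 e of charge at the transition state.

That leaves the energy. Unless something else is named, an energy here is a free energy (low modes after Grimme, 1 atm) at B3LYP-D3(BJ)/def2-TZVP on geometries from B3LYP-D3(BJ)/def2-SVP in the gas phase and a barrier is counted from the separated molecules. What does it cost to bend the two molecules into shape? The electronic distortion energy of partner A at B3LYP-D3(BJ)/def2-SVP in the gas phase, 10.5 kcal/mol, is larger than that of partner B, 7.1 kcal/mol. Against that cost stands an electronic interaction energy of -12.1 kcal/mol between the two distorted partners at the transition state at B3LYP-D3(BJ)/def2-SVP in the gas phase. The 10.5 kcal/mol of electronic energy to distort partner A, the 7.1 kcal/mol of electronic energy to distort partner B and the electronic interaction energy of -12.1 kcal/mol between them add up to the barrier of 5.5 kcal/mol in electronic energy above the separated molecules at B3LYP-D3(BJ)/def2-SVP in the gas phase.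

And the whole step, from one side of the drawing to the other? For that you have a reaction energy that comes to -68.2 kcal/mol between the separate, relaxed molecules of the two sides, in free energy (low modes after Grimme, 1 atm) at B3LYP-D3(BJ)/def2-TZVP//B3LYP-D3(BJ)/def2-SVP in the gas phase.

So how high is the climb the two molecules face? The calculation gives a barrier of 20.5 kcal/mol above the separated molecules, in free energy (low modes after Grimme, 1 atm) at B3LYP-D3(BJ)/def2-TZVP//B3LYP-D3(BJ)/def2-SVP in the gas phase. The blind forecast of 17.0 kcal/mol for the barrier in free energy (low modes after Grimme, 1 atm) above the separated molecules at B3LYP-D3(BJ)/def2-TZVP//B3LYP-D3(BJ)/def2-SVP in the gas phase came out 3.5 kcal/mol too low. For steps of this kind the more reliable ωB97M-V/def2-TZVP puts the reaction energy about 9 kcal/mol lower than B3LYP-D3(BJ)/def2-TZVP does, which would make it about -77 kcal/mol in free energy for this step.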